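In the five-membered ring of `N#C[c:8]1[cH:4][cH:3]o[cH:9]1` the cyano group sits on C8, next to C9, and the ring oxygen joins C9 to C3. In `N/C(=[O+]\[B-](Cl)(Cl)Cl)[CH:6]=[CH2:5]` the vinyl carbon C6 carries the amide carbon, whose oxygen is bound to the boron with its three chlorines, and C5 is the methylene end. Two bonds form, C3-C5 and C9-C6, and they give the oxygen-bridged bicycle `N#C[C:8]1=[CH:4][C@@H:3]2O[C@H:9]1[C@H:6](/C(N)=[O+]/[B-](Cl)(Cl)Cl)[CH2:5]2`. The reacting atoms make a ring of six at the transition state, which is endo, with the amide s-cis and the boron anti.

The forecaster reasoned that the furan ring would be a reluctant diene and that the cyano group would make it more reluctant. It reasoned that the boron on the amide oxygen should make the other partner much readier to react. The forecaster concluded that the barrier would be moderate. For the reaction energy the forecaster thought that the bicyclic product should leave little driving force, and it expected the amide to give up some conjugation once C6 is saturated.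

An energy needs a convention: barriers are counted from the separated molecules; unless something else is named they are given in electronic energy, in the gas phase, at ωB97M-V/def2-TZVP//B3LYP-D3(BJ)/def2-SVP. For this saddle point the calculation gives a barrier in electronic energy above the separated molecules at ωB97M-V/def2-TZVP//B3LYP-D3(BJ)/def2-SVP in the gas phase that comes to 17.1 kcal/mol. The blind forecast of 14.0 kcal/mol for the barrier in electronic energy above the separated molecules at ωB97M-V/def2-TZVP//B3LYP-D3(BJ)/def2-SVP in the gas phase was 3.1 kcal/mol too low. Across the whole step there is a reaction energy in electronic energy between the separate, relaxed molecules of the two sides at ωB97M-V/def2-TZVP//B3LYP-D3(BJ)/def2-SVP in the gas phase that comes to -12.5 kcal/mol. On the energy balance, the blind forecast of -10.0 kcal/mol for the reaction energy in electronic energy between the separate, relaxed molecules of the two sides at ωB97M-V/def2-TZVP//B3LYP-D3(BJ)/def2-SVP in the gas phase was 2.5 kcal/mol too high.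

The starting point of the count is the next matter. The two partners can also be taken as a complex, and the same saddle point then has a barrier in electronic energy above the complex of the two partners at ωB97M-V/def2-TZVP//B3LYP-D3(BJ)/def2-SVP in the gas phase that comes to 26.6 kcal/mol. At the level of the geometry itself, counted from the complex of the two partners the barrier in electronic energy at B3LYP-D3(BJ)/def2-SVP in the gas phase is 13.5 kcal/mol higher than counted from the separated molecules. The depth of the complex is no sharp number here: in a double-zeta basis close partners borrow each other's basis functions, and that lowers both the complex and the transition state by a few kcal/mol against the separated molecules.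

The level of theory is the other setting that can be varied: with the saddle point and the minima on both sides kept as optimised at B3LYP-D3(BJ)/def2-SVP, the barrier in electronic energy above the separated molecules in the gas phase comes to 9.5 kcal/mol at B3LYP-D3(BJ)/def2-SVP, 9.9 kcal/mol at B3LYP-D3(BJ)/6-31G(d), 15.1 kcal/mol at B3LYP-D3(BJ)/def2-TZVP, 17.6 kcal/mol at M06-2X/def2-TZVP and 17.1 kcal/mol at ωB97M-V/def2-TZVP. The other small basis comes next: set against B3LYP-D3(BJ)/def2-SVP, B3LYP-D3(BJ)/6-31G(d)//B3LYP-D3(BJ)/def2-SVP moves the barrier, counted from the separated molecules, by 0.3 kcal/mol, which counts as about the same, both in electronic energy in the gas phase. With the same functional and the triple-zeta basis, set against B3LYP-D3(BJ)/def2-SVP, B3LYP-D3(BJ)/def2-TZVP//B3LYP-D3(BJ)/def2-SVP raises the barrier, counted from the separated molecules, by 5.6 kcal/mol, both in electronic energy in the gas phase. With another functional, set against B3LYP-D3(BJ)/def2-SVP, M06-2X/def2-TZVP//B3LYP-D3(BJ)/def2-SVP raises the barrier, counted from the separated molecules, by 8.1 kcal/mol, both in electronic energy in the gas phase.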